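`CS[C:8](=[S:9])[O:3][CH2:2][CH2:7]c1cccc(C#N)c1`

H7-S9 has to form, while H7-C7 and C2-O3 have to break, in the step `CS[C:8](=[S:9])[O:3][CH2:2][CH2:7]c1cccc(C#N)c1>>CS[C:8]([SH:9])=[O:3].N#Cc1cccc([CH:7]=[CH2:2])c1`. As drawn, from left to right, this step is a Chugaev elimination.

How are these atoms connected in the reactant? C8 carries the methylthio group, a double bond to S9 and a single bond to O3. O3 is tied to C2, C2 is tied to C7, and C7 bears H7 and the benzene ring with its cyano group. On the product side, C7-C2 rises to a double bond, O3-C8 rises to a double bond and C8-S9 drops to a single bond.

What shape do the reacting atoms take on the way? At the saddle point they form a ring of six atoms: S9, C8, O3, C2, C7 and H7.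

Where was that saddle point located? It was optimised at B3LYP-D3(BJ)/def2-SVP in the gas phase, along with the minima on both sides, and every other level here is a single point on those structures. Two questions stay open: how high is the barrier, and how far does its number differ from level to level? The setting, unless another is named: electronic energy, B3LYP-D3(BJ)/def2-SVP, the gas phase, with a barrier measured from the reactant at its lowest located minimum.

Which shift comes with a change of basis set alone, under the same functional? From B3LYP-D3(BJ)/def2-SVP to B3LYP-D3(BJ)/def2-TZVP//B3LYP-D3(BJ)/def2-SVP the barrier, counted from the reactant at its lowest located minimum, falls by 1.7 kcal/mol; both barriers are in electronic energy in the gas phase.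

The next level keeps that basis set and carries another functional. From B3LYP-D3(BJ)/def2-SVP to PBE0-D3(BJ)/def2-TZVP//B3LYP-D3(BJ)/def2-SVP the barrier, counted from the reactant at its lowest located minimum, moves by 0.5 kcal/mol: the two values count as about the same; both barriers are in electronic energy in the gas phase.

With the shifts settled, what are the barriers themselves? With the saddle point and the minima on both sides kept as optimised at B3LYP-D3(BJ)/def2-SVP, the barrier in electronic energy above the reactant at its lowest located minimum in the gas phase comes to 39.2 kcal/mol at B3LYP-D3(BJ)/def2-SVP, 37.5 kcal/mol at B3LYP-D3(BJ)/def2-TZVP and 39.7 kcal/mol at PBE0-D3(BJ)/def2-TZVP.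

What then separates the reactant from the two products? The starting level puts a 13.8 kcal/mol reaction energy at B3LYP-D3(BJ)/def2-SVP in the gas phase, in electronic energy, between the separate, relaxed molecules of the two sides on the step. The single point with the same functional brings an 8.3 kcal/mol reaction energy at B3LYP-D3(BJ)/def2-TZVP//B3LYP-D3(BJ)/def2-SVP in the gas phase, in electronic energy, between the separate, relaxed molecules of the two sides. The remaining level brings a 13.1 kcal/mol reaction energy at PBE0-D3(BJ)/def2-TZVP//B3LYP-D3(BJ)/def2-SVP in the gas phase, in electronic energy, between the separate, relaxed molecules of the two sides.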